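`COC/[CH:2]=[CH:9]/[CH2:3][SiH:6](C)C>>COC[C@H:2]([CH:9]=[CH2:3])[SiH:6](C)C`

`CC(C)(C)/[CH:2]=[CH:9]/[CH2:3][SiH:6](C)C>>CC(C)(C)[C@H:2]([SiH:6](C)C)[CH:9]=[CH2:3]`

Read from left to right, both reactions drawn here are of one class: each is a 1,3-silyl shift of an allylsilane.

Both reactions share the same reacting core. The silicon atom Si6 carries two methyl groups and one hydrogen, and it is attached to the methylene carbon C3. C3 is joined to C9, and C9 is joined by the alkene double bond to C2. In both reactions the silicon moves from one end of this three-carbon allyl unit to the other: Si6-C2 forms and Si6-C3 breaks. In the same step, C9-C2 drops to a single bond and C3-C9 rises to a double bond.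

The one group that changes sits on C2. In the methoxymethyl member, C2 carries a methylene joined to an ether oxygen, which bears a methyl group. In the tert-butyl member, C2 carries a quaternary carbon with three methyl groups. In each case the group stands directly on an atom that gains a bond to silicon.

Each product has a terminal vinyl group, made up of C9 and C3. This vinyl group hangs on C2, which also holds one hydrogen, the silyl group and the group that differs. C2 is a stereocentre in both products.

Which barrier is the lower is said only for gaps over 1.0 kcal/mol; each structure is the one optimised at B3LYP-D3(BJ)/def2-SVP, whatever the level of its energy; both members' barriers are counted from the reactant at its lowest located minimum; the barriers are given in electronic energy, in the gas phase.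

At B3LYP-D3(BJ)/def2-SVP the barrier is 50.7 kcal/mol for the methoxymethyl member and 52.1 kcal/mol for the tert-butyl member: the two lie 1.4 kcal/mol apart, and the methoxymethyl member has the lower barrier.

For the methoxymethyl member the barrier at ωB97M-V/def2-TZVP is 48.6 kcal/mol, for the tert-butyl member it is 49.9 kcal/mol: the methoxymethyl member has the lower barrier, by 1.3 kcal/mol.

With the change of level the methoxymethyl member's barrier moves by -2.1 kcal/mol and the tert-butyl member's by -2.2 kcal/mol: the gap (the tert-butyl member's barrier less the methoxymethyl member's) goes from +1.4 kcal/mol to +1.3 kcal/mol and so moves by 0.1 kcal/mol.

For the 245 pairs counted in this class, which 186 reactions make up, a single barrier moves by a median of 0.8 kcal/mol, the gap of a pair by a median of 0.5 kcal/mol, signs left aside; eight of ten gaps stay within 1.5 kcal/mol; among the 158 pairs with a called gap at B3LYP-D3(BJ)/def2-SVP the order is the same at ωB97M-V/def2-TZVP for 135, the other way round for none and too close to call for 23; this pair is one of those counted.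

Where a further pair of the class comes in, the gap at ωB97M-V/def2-TZVP is usually found within 1.5 kcal/mol of the gap at B3LYP-D3(BJ)/def2-SVP; the barriers themselves move somewhat further: 0.8 kcal/mol in the median against 0.5 kcal/mol, less than twice as far; what is counted is what the change of level does to a pair's gap, not the error of either level.

The gap of this pair moves by 0.1 kcal/mol, which lies within the 1.5 kcal/mol that covers eight cases of ten; the methoxymethyl member has the lower barrier at B3LYP-D3(BJ)/def2-SVP and at ωB97M-V/def2-TZVP alike: the order holds.

How often such an estimate holds was counted on some computed cases of the class; for further cases it may hold less often.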